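Question: for the step `COC(=O)[C@@:4]12C[C@](C)(OC)[C@@H:6]([CH:5]=[N:9]1)[N:3]=[N:1]2>>COC(=O)[C:4]1=[N:9][CH:5]=[CH:6][C@@](C)(OC)C1.[N:3]#[N:1]`, which bonds change along the path, and what energy does the step take?

Answer: C4 carries the ester group and is bonded to N1, to N9 and to a ring methylene. C6 carries one hydrogen and is bonded to N3, to C5 and to the ring carbon that bears the methyl and methoxy groups. C4 and C6 are the bridgeheads of the reactant, and three bridges of two atoms each join them. N1 and N3 form one bridge with a double bond between them, N9 and C5 form a second with a double bond between them, and the methylene and the substituted carbon form the third.

The bonds that break are C4-N1 and N3-C6. N1 and N3 leave as dinitrogen, C5-N9 drops to a single bond, C4-N9 rises to a double bond and C6-C5 rises to a double bond.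

The step drawn here, read from left to right, is a retro-Diels-Alder loss of dinitrogen from the bicyclic adduct of an azine and an alkene.

From the structures one would expect a large driving force from the triple bond of dinitrogen. The transition state should then sit early, with the nitrogen still clearly attached. The forecaster reasoned that the ester group on C4 would delocalise developing electron density or radical character. It thought that incipient conjugation with N9 would help as well. C6 should have no comparable help. The forecaster concluded that C4-N1 would lengthen ahead of N3-C6. It expected a single stage with no intermediate. The climb should come from stretching a bond to the quaternary carbon C4.

The rest comes from the calculation. What follows is electronic energy at B3LYP-D3(BJ)/def2-SVP in the gas phase wherever nothing else is named, with each barrier counted from the minimum at the reactant end of the path. Bond orders are Wiberg bond orders in the IAO basis.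

Where does the transition state lie? The transition state comes at 24% of the stretch of the path in which the bonds change. The bonds to look at are C4-N1 and N3-C6, and at 24% of the stretch of the path in which the bonds change the electronic energy at B3LYP-D3(BJ)/def2-SVP in the gas phase is 4.8 kcal/mol above the minimum at the reactant end of the path, with C4-N1 at 1.87 Å (bond order 0.54), N3-C6 at 1.73 Å (0.65). On the place of the saddle point, the blind forecast that the transition state would be early holds: the two breaking bonds have made 35% of their change in bond order at the transition state, on average: by that measure (under 40% early, over 60% late) it is early; where it lies on the way, in per cent of the stretch, is another measure.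

Do C4-N1 and N3-C6 change together or one after the other? The blind forecast that C4-N1 would change before N3-C6 along the path has the numbers leaning in its favour: they put C4-N1 ahead at the transition state, though not by enough on every measure for a firm call. The shape of the path: the forecast that the path would run in one stage holds: the path has a single stage.

How high is the barrier? The calculation gives an 8.8 kcal/mol barrier in electronic energy above the minimum at the reactant end of the path at ωB97M-V/def2-TZVP//B3LYP-D3(BJ)/def2-SVP in the gas phase. For the path itself the figure is a 4.8 kcal/mol barrier in electronic energy above the minimum at the reactant end of the path at B3LYP-D3(BJ)/def2-SVP in the gas phase. The blind forecast of 27.0 kcal/mol for the barrier in electronic energy above the minimum at the reactant end of the path at B3LYP-D3(BJ)/def2-SVP in the gas phase came out 22.2 kcal/mol too high.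

Then C4-N1 and N3-C6 are read once more, and at 97% of the stretch of the path in which the bonds change the electronic energy at B3LYP-D3(BJ)/def2-SVP in the gas phase is 23.5 kcal/mol below the minimum at the reactant end of the path, with C4-N1 at 2.51 Å (bond order 0.05), N3-C6 at 2.48 Å (0.06). The point at 97% of that stretch is not the path's end: its energy stands 14.7 kcal/mol above the minimum at the product end of the path. The step has a reaction energy of -38.2 kcal/mol in electronic energy between the minima at the two ends of the path at B3LYP-D3(BJ)/def2-SVP in the gas phase.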